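Let us start with what the drawing gives us. On the board we have `C[CH:2](C)[S:3][S@:1](c1cccc(Cl)c1)=[O:9]`, the 3-chlorophenyl member. S1 carries O9, the aryl ring and S3; S3 links S1 to C2, and C2 carries two methyl groups and H2. The 2-chlorophenyl member is `C[CH:2](C)[S:3][S@@:1](c1ccccc1Cl)=[O:9]`, with the same atoms around S1.

The one change is the place of the chlorine on that ring. The chlorine sits on no reacting atom. It stands one ring bond away from the carbon on S1 in the 2-chlorophenyl member, and two ring bonds away in the 3-chlorophenyl member.

Now the reaction as drawn: `C[CH:2](C)[S:3][S@:1](c1cccc(Cl)c1)=[O:9]>>C[C:2](C)=[S:3].Clc1cccc([S:1][OH:9])c1`. H2-O9 forms, H2-C2 breaks and S3-S1 breaks, all in the same step. C2-S3 rises to a double bond and S1-O9 drops to a single bond. At the transition state the reacting atoms form a ring of five atoms.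

What should the chlorine do from there? The forecaster reasoned that either chlorine would help the reaction by pulling electron density from the ring. It expected a stronger pull from the 2-chlorophenyl ring, since that chlorine would stand closer to the reacting sulfur. A weak through-space contact between its lone pairs and that sulfur should also help at the transition state. The forecaster reasoned that the same chlorine would raise the energy of the reactant, and that this too would shrink the barrier. The forecaster concluded that the 2-chlorophenyl member should have the lower barrier, and it guessed the size of the gap.

The level is ωB97M-V/def2-TZVP//B3LYP-D3(BJ)/def2-SVP in the gas phase, the energies are given in electronic energy and a barrier is counted from the reactant at its lowest located minimum, unless something else is named. The blind forecast that the 2-chlorophenyl member would have the lower barrier holds: the barrier in electronic energy above the reactant at its lowest located minimum at ωB97M-V/def2-TZVP//B3LYP-D3(BJ)/def2-SVP in the gas phase for the 2-chlorophenyl member, 28.3 kcal/mol, is lower than that for the 3-chlorophenyl member, 29.9 kcal/mol. On the size of the gap, the blind forecast of 1.5 kcal/mol for the gap by which the 2-chlorophenyl member would lie below the other, both barriers taken in electronic energy above the reactant at its lowest located minimum at ωB97M-V/def2-TZVP//B3LYP-D3(BJ)/def2-SVP in the gas phase, came out 0.1 kcal/mol too small, which counts as a hit. Between our two chlorine positions, the barrier in electronic energy above the reactant at its lowest located minimum at ωB97M-V/def2-TZVP//B3LYP-D3(BJ)/def2-SVP in the gas phase of the 3-chlorophenyl member lies 1.6 kcal/mol above that of the 2-chlorophenyl member.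

Now we go to the transition states, and one convention goes on the board: bond orders are Wiberg bond orders in the IAO basis, at B3LYP-D3(BJ)/def2-SVP. The ring hangs on S1. The next bond to ask about is S3-S1, then H2-C2 and H2-O9. At the transition state of the 3-chlorophenyl member, H2-O9, H2-C2 and S3-S1 are about equally far along. H2-O9, H2-C2 and S3-S1 are about equally far along at the transition state of the 2-chlorophenyl member. Across the pair, the two members are about the same in the mean share of their change in bond order that the three forming and breaking bonds have made, the share of its change in bond order that H2-O9 has made, the share of its change in bond order that H2-C2 has made, the share of its change in bond order that S3-S1 has made and the synchronicity, all at the transition state. On the position along the path, the transition state is central in both members.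

Where does the step end? The reaction energy in electronic energy between the separate, relaxed molecules of the two sides at ωB97M-V/def2-TZVP//B3LYP-D3(BJ)/def2-SVP in the gas phase for the 3-chlorophenyl member, 16.2 kcal/mol, is higher than that for the 2-chlorophenyl member, 14.9 kcal/mol.

One last pair of barriers goes on the board: the barrier in electronic energy above the reactant at its lowest located minimum at B3LYP-D3(BJ)/def2-SVP in the gas phase for the 2-chlorophenyl member, 16.4 kcal/mol, and that for the 3-chlorophenyl member, 17.2 kcal/mol, are about the same.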